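Groups on and next to the reacting atoms, read off the drawing: `O=c1o[cH:6][cH:8][cH:5][cH:9]1.C[C:1](c1ccc(F)cc1)=[CH2:3]>>C[C@@:1]1(c2ccc(F)cc2)[C@H:9]2C(=O)O[C@H:6]([CH:8]=[CH:5]2)[CH2:3]1`. As drawn, from left to right, this step is a Diels-Alder reaction of a 2-pyrone with an alkene.

The left-hand molecule is a six-membered lactone ring: one ring oxygen, one carbonyl carbon and four ring carbons, C6, C8, C5 and C9, each bearing one hydrogen. C6 is bonded to the ring oxygen. C9 is bonded to the carbonyl carbon. These two atoms are the ends of the four-carbon chain, and the ester group links them on the far side of the ring. Written with localised bonds, the chain has double bonds at C8-C6 and C9-C5, with C5-C8 single between them.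

The right-hand molecule has its double bond between C1 and C3. C3 is a methylene end, bearing two hydrogens. C1 carries a methyl group and a para-fluorophenyl group and bears no hydrogen.

Two bonds form, both between the two molecules. C9-C1 forms, joining the ring carbon next to the carbonyl to the substituted alkene carbon. C6-C3 forms, joining the ring carbon next to the ring oxygen to the methylene end. In the pyrone, C9-C5 drops to a single bond, C8-C6 drops to a single bond, and C5-C8 rises to a double bond. In the alkene, C1-C3 drops to a single bond. No bond breaks, and the ester group stays whole.

New in the product is a six-membered carbocycle, C9, C1, C3, C6, C8, C5, with the ester group bridging C9 and C6. C1 now bears methyl, aryl, C9 and C3; C3 is a ring methylene; C9 and C6 are bridgeheads, each still bearing its hydrogen.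

In this class two molecules meet at the saddle point; level, geometries and harmonic frequencies: B3LYP-D3(BJ)/def2-SVP, gas phase; both barriers count from the separated molecules. Added here is the change in zero-point energy, the energy that a molecule's vibrations keep even at absolute zero. The barrier goes from 13.6 kcal/mol in electronic energy to 14.9 kcal/mol with zero-point energy: by +1.3 kcal/mol. 34 reactions of the class are counted: their median correction is +1.5 kcal/mol, and four of five run from +1.3 kcal/mol to +1.7 kcal/mol. What to try on a further reaction of the class: add 1.5 kcal/mol, allow a margin of 0.2 kcal/mol; at least four cases in five stayed inside that. Here: 13.6 kcal/mol plus 1.5 kcal/mol makes 15.1 kcal/mol, against 14.9 kcal/mol computed: 0.2 kcal/mol apart, inside the margin.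

How often such an estimate holds was counted on some computed cases of the class; for further cases it may hold less often.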